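The (methoxycarbonyl)methyl member: `COC(=O)CC[C@@H:7]([CH2:9]C)[O:4][C:6](SC)=[S:5]>>COC(=O)CC/[CH:7]=[CH:9]\C.CS[C:6](=[O:4])[SH:5]`

The ethyl member: `CCC[C@@H:7]([CH2:9]C)[O:4][C:6](SC)=[S:5]>>CCC/[CH:7]=[CH:9]\C.CS[C:6](=[O:4])[SH:5]`

Read from left to right, both reactions drawn here are of one class: each is a Chugaev elimination.

One swap separates the two: the (methoxycarbonyl)methyl member carries a (methoxycarbonyl)methyl group where the ethyl member carries an ethyl group. Each reactant is a secondary alkyl xanthate. C7 bears one hydrogen, O4, C9 and a chain methylene, and O4 leads to the thiocarbonyl carbon C6, which holds S5 by a double bond and also carries a methylthio group. C9 is a methylene that holds H9 and a methyl group. The swapped group is attached to the chain methylene on C7. Note its place: on no atom that gains or loses a bond, but on a neighbour of one.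

Same bond changes in both reactions: H9-S5 forms, H9-C9 breaks, and C7-O4 breaks. H9, S5, C6, O4, C7 and C9 form a ring of six atoms at the transition state. C9-C7 rises to a double bond, O4-C6 rises to a double bond, and C6-S5 drops to a single bond. Products: a cis alkene between C7 and C9, `C/[CH:9]=[CH:7]\CCC(=O)OC` for the (methoxycarbonyl)methyl member, with its ester intact, and `C/[CH:9]=[CH:7]\CCC` for the ethyl member. Both reactions also give `CS[C:6](=[O:4])[SH:5]`, where C6 now bears O4 as its carbonyl oxygen and the former H9 sits on S5.

Every barrier below is an electronic energy in the gas phase; the geometries come from B3LYP-D3(BJ)/def2-SVP for both levels; the zero of both barriers is the reactant at its lowest located minimum; two barriers that lie 1.0 kcal/mol or less apart count as too close to call.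

The (methoxycarbonyl)methyl member's barrier stands at 36.3 kcal/mol and the ethyl member's at 35.2 kcal/mol at B3LYP-D3(BJ)/def2-SVP: the two lie 1.1 kcal/mol apart, and the ethyl member has the lower barrier.

The barriers at B3LYP-D3(BJ)/def2-TZVP are 33.7 kcal/mol for the (methoxycarbonyl)methyl member and 33.6 kcal/mol for the ethyl member; the gap, 0.1 kcal/mol, is too close to call.

With the change of level the (methoxycarbonyl)methyl member's barrier moves by -2.6 kcal/mol and the ethyl member's by -1.6 kcal/mol: the gap (the ethyl member's barrier less the (methoxycarbonyl)methyl member's) goes from -1.1 kcal/mol to -0.1 kcal/mol and so moves by 1.0 kcal/mol.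

Taking the counted pairs of the class together, 119 pairs of 134 reactions, 1.9 kcal/mol is the median size of a barrier's move and 0.7 kcal/mol that of a gap's; eight of ten gaps move by 1.3 kcal/mol or less; where the gap is called at B3LYP-D3(BJ)/def2-SVP, in 86 pairs, the order holds at B3LYP-D3(BJ)/def2-TZVP in 64, turns in none and is too close to call in 22; the class's count takes in this pair too.

As for a further pair of this class, carry the gap over from B3LYP-D3(BJ)/def2-SVP to B3LYP-D3(BJ)/def2-TZVP unchanged and allow 1.3 kcal/mol, which covers eight cases of ten; a barrier by itself moves by 1.9 kcal/mol in the median, at least twice as far as a gap (0.7 kcal/mol); these numbers are on the change of level alone, not on how true either level is.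

The gap of this pair moves by 1.0 kcal/mol, which lies within the 1.3 kcal/mol that covers eight cases of ten; and the order that is called at B3LYP-D3(BJ)/def2-SVP cannot be called at B3LYP-D3(BJ)/def2-TZVP.

How often such an estimate holds was counted on some computed cases of the class; for further cases it may hold less often.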